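`[H]/N=[CH:1]\[C:9](N)=[C:4](\N)[N:5](N)N`

Four atoms make up the ring in which everything happens at the saddle point: C1, C9, C4 and N5. In the starting material `[H]/N=[CH:1]\[C:9](N)=[C:4](\N)[N:5](N)N` they lie in a chain. C1 is the imine carbon and is bonded to C9. C9 is double-bonded to C4, and each of these two carbons carries an amino group. C4 also holds N5, a nitrogen with two amino groups of its own. The products are `N[C:9]#[C:4]N` and `[H]/N=[CH:1]\[N:5](N)N`. Reading one side against the other, N5-C1 forms, C9-C1 breaks and N5-C4 breaks. The two carbons in the middle leave as the diaminoalkyne, and the drawn structures show the double bond of the reactant as a triple bond in that product. In effect N5 hands itself over from C4 to C1, and the imine carbon swaps a carbon neighbour for a nitrogen one.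

For somebody who wants to quote a barrier for this fragmentation, two things are open. How high is the climb to that four-membered arrangement? And how does the number depend on the level chosen for the energy? The convention comes ahead of any energy: barriers are counted from the minimum at the reactant end of the path; unless something else is named they are given in electronic energy, in the gas phase, at B3LYP-D3(BJ)/def2-SVP. The saddle point and the minima on both sides of it were optimised at that level, and the other levels are single points on those structures.

The shifts come next, level by level. With the dispersion term left out, set against B3LYP-D3(BJ)/def2-SVP, B3LYP/def2-SVP//B3LYP-D3(BJ)/def2-SVP moves the barrier, counted from the minimum at the reactant end of the path, by 0.2 kcal/mol, which counts as about the same, both in electronic energy in the gas phase. Next in line, set against B3LYP-D3(BJ)/def2-SVP, M06-2X/def2-TZVP//B3LYP-D3(BJ)/def2-SVP raises the barrier, counted from the minimum at the reactant end of the path, by 1.9 kcal/mol, both in electronic energy in the gas phase. For the remaining level, set against B3LYP-D3(BJ)/def2-SVP, ωB97M-V/def2-TZVP//B3LYP-D3(BJ)/def2-SVP moves the barrier, counted from the minimum at the reactant end of the path, by 0.1 kcal/mol, which counts as about the same, both in electronic energy in the gas phase.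

Now the barriers themselves, in the same order: with the saddle point and the minima on both sides kept as optimised at B3LYP-D3(BJ)/def2-SVP, the barrier in electronic energy above the minimum at the reactant end of the path in the gas phase comes to 82.1 kcal/mol at B3LYP-D3(BJ)/def2-SVP, 82.3 kcal/mol at B3LYP/def2-SVP, 84.0 kcal/mol at M06-2X/def2-TZVP and 82.0 kcal/mol at ωB97M-V/def2-TZVP.

What does the fragmentation cost between the two end minima? The geometry's own level yields a reaction energy in electronic energy between the minima at the two ends of the path at B3LYP-D3(BJ)/def2-SVP in the gas phase that comes to 39.3 kcal/mol. The single point with the dispersion term left out has a reaction energy in electronic energy between the minima at the two ends of the path at B3LYP/def2-SVP//B3LYP-D3(BJ)/def2-SVP in the gas phase that comes to 39.0 kcal/mol. The next single point returns a reaction energy in electronic energy between the minima at the two ends of the path at M06-2X/def2-TZVP//B3LYP-D3(BJ)/def2-SVP in the gas phase that comes to 35.1 kcal/mol. The remaining one arrives at a reaction energy in electronic energy between the minima at the two ends of the path at ωB97M-V/def2-TZVP//B3LYP-D3(BJ)/def2-SVP in the gas phase that comes to 38.3 kcal/mol.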